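The bonds to be made in `CO[C:3](C)=[C:4]=O.CC(C)(C)[CH:2]=[O:6]>>CO[C@:3]1(C)[C:4](=O)[O:6][C@H:2]1C(C)(C)C` are C3-C2 and C4-O6. Nothing is broken outright: C3-C4 and C2-O6 are double bonds on the left, and each drops to a single bond on the right. The two molecules on the left are the ketene `COC(C)=C=O` and the aldehyde `CC(C)(C)C=O`, and the one on the right is `CO[C@]1(C)C(=O)O[C@H]1C(C)(C)C`. As drawn, from left to right, this step is a [2+2] cycloaddition of a ketene with a carbonyl compound to a beta-lactone.

Take the ketene's two labelled carbons in turn. C3 bears a methoxy group, attached through its oxygen, and a methyl group, and it has no hydrogen. C4 is joined by one double bond to C3 and by a second double bond to the unlabelled oxygen, and it bears no other group. In the aldehyde, C2 is the carbonyl carbon and O6 the carbonyl oxygen. C2 bears one hydrogen and a tert-butyl group, whose central carbon carries three methyl groups. Of the four reacting atoms, C2 alone bears a hydrogen.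

Each molecule brings two adjacent atoms to the new bonds: C3 and C4 from the ketene, C2 and O6 from the aldehyde. C3 is joined to C2, carbon to carbon, and C4 is joined to O6, carbon to oxygen.

The product has a four-membered ring. Going round it, one passes C3, C4, O6 and C2, and then returns to C3. C4 keeps its double bond to the oxygen outside the ring, and with O6 attached beside that oxygen, C4 is the carbonyl carbon of an ester group. O6 now links C4 to C2. C3 keeps its methoxy and methyl groups and has the ring atoms C4 and C2 as its other two neighbours. C2 keeps its hydrogen and its tert-butyl group, and its other two neighbours are O6 and C3. The methoxy, methyl and tert-butyl groups therefore sit on two adjacent ring carbons, with the new C3-C2 bond between them. Both C3 and C2 are drawn as stereocentres, each with a defined configuration.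

How far a bond has come means the share that it has made of its change in Wiberg bond order between the path's two ends; energies are electronic, at B3LYP-D3(BJ)/def2-SVP, in the gas phase, counted from the complex of the two partners. 25.9 kcal/mol up to the saddle point, -31.0 kcal/mol from end to end of the path. At the saddle point C3-C2 measures 2.42 Å (bond order 0.27) and C4-O6 measures 1.69 Å (bond order 0.51). 38%: so far, on the mean, the two forming bonds have come at the saddle point; over 342 steps of the class, computed alike, the median is 34%, and the middle eight tenths run from 29% to 41%: this step lies inside that span. Cut in two at their median reaction energy, -30.7 kcal/mol, these steps part so: the more downhill half has its saddle points at a median of 32%, the other half at 36%: 4 points apart, the more downhill half the less far along, but step by step the tie is weak (a correlation of +0.33 between reaction energy and progress; under +0.50): in this class the two halves do not part clearly; this step is of the more downhill half. Beside two other classes computed alike, from the most downhill on, each with its median reaction energy and the median of how far the bonds have come at its saddle points: 67 steps of the kind a diimide reduction of an alkyne: -89.5 kcal/mol, 15%; this step's own class, 342 steps: -30.7 kcal/mol, 34%; 73 steps of the kind a 1,5-shift of an acyl group between the two oxygens of an enol ester of a 1,3-dicarbonyl compound: +0.3 kcal/mol, 50%. Eight of ten or more of the steps of this step's class keep within 7 points of its median; allow for as much on a next step of the class.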